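`CC[N+:6](=[CH2:4])[O-:7].Fc1ccccc1[C:9]#[CH:8]`

Which quantity changes along with the barrier when the group on C9 of the alkyne partner is varied over four members?

The ring of atoms in which the bonds change has five members, C4, N6, O7, C8 and C9, and `CC[N+:6](=[CH2:4])[O-:7].Fc1ccccc1[C:9]#[CH:8]>>CC[N:6]1[CH2:4][C:9](c2ccccc2F)=[CH:8][O:7]1` draws it for the 2-fluorophenyl member. The labels mean the same atoms in all four members. One partner is common to the whole series, `[CH2:4]=[N+:6]([O-:7])CC`. In it C4 is a methylene end double-bonded to N6, N6 carries the ethyl group and a formal positive charge, and O7 carries a formal negative charge. The other partner is a terminal alkyne, here `[CH:8]#[C:9]c1ccccc1F`, with C8 as the carbon that bears hydrogen and C9 as the carbon that bears the group.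

Two bonds form: C4-C9 and O7-C8. C4-N6 drops to a single bond. C9-C8 is drawn triple in the alkyne and double in `CC[N:6]1[CH2:4][C:9](c2ccccc2F)=[CH:8][O:7]1`. No bond is drawn as breaking. The drawn product is a ring of five atoms in which N6 and O7 are neighbours and neither carries a formal charge. The direction of addition is alike in every member: C9, the carbon with the group, bonds to C4, and C8 bonds to O7. C4 keeps its two hydrogens, C8 keeps its one hydrogen, and N6 keeps the ethyl group.

What differs is the group on C9, and C9 is itself one of the ring atoms. The variation therefore sits directly on a reacting carbon. Three members carry a phenyl ring on C9, with one halogen atom on that phenyl ring. The fluorine of the 2-fluorophenyl member stands on the ring carbon next to the one bonded to C9. In the 3-chlorophenyl member, `[CH:8]#[C:9]c1cccc(Cl)c1`, the chlorine stands one ring carbon on from that position. In the 4-chlorophenyl member, `[CH:8]#[C:9]c1ccc(Cl)cc1`, it stands on the ring carbon opposite the one bonded to C9. The two chlorophenyl members share their halogen and differ in its place, and the 2-fluorophenyl member differs from both in halogen and in place. The difluoromethyl member, `[CH:8]#[C:9]C(F)F`, has no phenyl ring: its C9 carries one saturated carbon that bears two fluorines and a hydrogen. The group stays on C9 in each product, as in `CCN1CC(c2cccc(Cl)c2)=CO1`, `CCN1CC(c2ccc(Cl)cc2)=CO1` and `CCN1CC(C(F)F)=CO1`. As drawn, the series falls into two groups, three phenyl members and one without a ring, and in every member the reacting atoms form a ring of five atoms at the transition state.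

Two questions are now open: how high is the barrier in each member, and which other quantity changes from one member to the next along with it?

The barriers come first. Unless something else is named, an energy here is an electronic energy at ωB97M-V/def2-TZVP on geometries from B3LYP-D3(BJ)/def2-SVP in the gas phase and a barrier is counted from the separated molecules. In the calculation, in rising order of the barrier in electronic energy above the separated molecules at ωB97M-V/def2-TZVP//B3LYP-D3(BJ)/def2-SVP in the gas phase: the difluoromethyl member, 9.1 kcal/mol; the 2-fluorophenyl member, 12.1 kcal/mol; the 3-chlorophenyl member, 13.6 kcal/mol, and the 4-chlorophenyl member, 14.1 kcal/mol, about the same. Across the series that leaves a range of 5.0 kcal/mol between the lowest and the highest value of the barrier in electronic energy above the separated molecules at ωB97M-V/def2-TZVP//B3LYP-D3(BJ)/def2-SVP in the gas phase in the series.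

The other quantities are best taken one at a time, beginning at the transition state itself. By bond order is meant the Wiberg bond order in the IAO basis, at B3LYP-D3(BJ)/def2-SVP. Where on the path do the four saddle points stand? The transition state is early in all four members.

How far has each of the two forming bonds come in the difluoromethyl member? C4-C9 has made 31% of its change in bond order at the transition state of the difluoromethyl member, and O7-C8 has made 30% of its change in bond order. At the transition state of the difluoromethyl member, C4-C9 and O7-C8 are about equally far along. Turning to the 2-fluorophenyl member, at the transition state of the 2-fluorophenyl member, O7-C8 and C4-C9 are about equally far along, and on average the two forming bonds stand at 32% of their change in bond order at the transition state of the 2-fluorophenyl member. The two chlorophenyl members share a halogen, and their values can stand side by side: on average the two forming bonds stand at 32% of their change in bond order at the transition state of the 3-chlorophenyl member, and on average the two forming bonds stand at 32% of their change in bond order at the transition state of the 4-chlorophenyl member.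

One distance can stand for the closing ring. How long is O7-C8 at the transition state in each member? In the optimised structures, in rising order of the length of O7-C8 at the transition state: the 3-chlorophenyl member, 1.98 Å, and the 4-chlorophenyl member, 1.99 Å, and the 2-fluorophenyl member, 2.01 Å, about the same; the difluoromethyl member, 2.06 Å.

How evenly do the two forming bonds change? The calculation gives a synchronicity of 0.99 at the transition state of the difluoromethyl member and a synchronicity of 0.97 at the transition state of the 2-fluorophenyl member. The chlorophenyl pair carries a synchronicity of 0.95 at the transition state of the 3-chlorophenyl member and a synchronicity of 0.95 at the transition state of the 4-chlorophenyl member.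

The last quantity spans the whole step, from the two separate molecules to the closed ring. As computed, in rising order of the reaction energy in electronic energy between the separate, relaxed molecules of the two sides at ωB97M-V/def2-TZVP//B3LYP-D3(BJ)/def2-SVP in the gas phase: the difluoromethyl member, -55.8 kcal/mol; the 2-fluorophenyl member, -52.0 kcal/mol; the 3-chlorophenyl member, -49.8 kcal/mol, and the 4-chlorophenyl member, -49.2 kcal/mol, about the same.

Does the reaction energy go along with the barrier here?

Among the four members, in every pair that differs in both, the lower barrier in electronic energy above the separated molecules at ωB97M-V/def2-TZVP//B3LYP-D3(BJ)/def2-SVP in the gas phase goes with the lower reaction energy between the separate, relaxed molecules of the two sides.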